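Notes to self, starting from the drawn groups: in `O=C(C(F)(F)F)[C:5]1=[CH:9][CH2:6][CH2:10][CH:12]=[CH:2]1` a trifluoroacetyl group sits on ring carbon C5, and in `N#C/[CH:7]=[CH:3]\C#N` each alkene carbon, C7 and C3, carries one cyano group and one hydrogen, with the two cyano groups cis as drawn. The reaction as drawn is `O=C(C(F)(F)F)[C:5]1=[CH:9][CH2:6][CH2:10][CH:12]=[CH:2]1.N#C/[CH:7]=[CH:3]\C#N>>O=C(C(F)(F)F)[c:5]1[cH:9][cH:6][cH:10][cH:12][cH:2]1.N#C[CH2:7][CH2:3]C#N`. The step drawn here, read from left to right, is a transfer of two hydrogens from a dihydroarene to an alkene, drawn as one step.

Going round the ring of the ketone: C5, C9, C6, C10, C12, C2, and back to C5, six carbons in all. The drawn double bonds are C5-C9 and C12-C2, conjugated through the single bond between C5 and C2. C6 and C10 are two neighbouring methylene carbons. C6 carries H6 and another hydrogen; C10 carries H10 and another hydrogen. Neither bears a substituent. The trifluoroacetyl group stands two ring bonds from C6 and three from C10. C9 and C12, the ring carbons flanking the methylene pair, each have one hydrogen.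

Two bonds to hydrogen break, H6-C6 and C10-H10, and two form, H6-C7 and H10-C3. H6 passes from C6 to C7, and H10 passes from C10 to C3. On the alkene, C7-C3 drops to a single bond. In the ring, C6-C10, C6-C9, C10-C12 and C5-C2 gain double-bond character, and C5-C9 and C12-C2, drawn as double bonds, become bonds of the new ring. What is new on the right is a benzene ring with the trifluoroacetyl group on C5, and a saturated chain in which C7 and C3 each bear two hydrogens and a cyano group.

Counted from the separated molecules: electronic energies, gas phase, geometries from B3LYP-D3(BJ)/def2-SVP throughout. This step's barrier reads 30.5 kcal/mol at M06-2X/def2-TZVP and 31.7 kcal/mol at ωB97M-V/def2-TZVP, a move by +1.2 kcal/mol. The 33 steps of its class computed alike show +1.3 kcal/mol in the median for that change, eight of ten between +0.9 kcal/mol and +1.7 kcal/mol: this step lies inside that span. What to allow for on a next step of this class computed alike: 0.4 kcal/mol around the barrier at M06-2X/def2-TZVP with the class's median added, as in eight of ten or more of these steps. For this step the sum is 31.8 kcal/mol and the barrier at ωB97M-V/def2-TZVP 31.7 kcal/mol: 0.1 kcal/mol apart, within the allowance; without the median added the miss is 1.2 kcal/mol; this step is itself among the 33 steps counted.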